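`[Pd+:4](<-[P:1](c1ccccc1)(c1ccccc1)c1ccccc1)([c:3]1c2c([nH]c1S(=O)(c1ccc(cc1)OC)=O)cc(cc2)C)<-[OH:5][B-:2]([c:6]1cccs1)(O)O`

A: Two aryl groups meet here: an indolyl ring held on Pd4 through C3, and a thienyl ring held on B2 through C6.

B: The step reads as follows. `[Pd+:4](<-[P:1](c1ccccc1)(c1ccccc1)c1ccccc1)([c:3]1c2c([nH]c1S(=O)(c1ccc(cc1)OC)=O)cc(cc2)C)<-[OH:5][B-:2]([c:6]1cccs1)(O)O>>[Pd:4]([c:6]1sccc1)(<-[P:1](c1ccccc1)(c1ccccc1)c1ccccc1)([c:3]1c2ccc(cc2[nH]c1S(=O)(c1ccc(cc1)OC)=O)C)<-[OH:5][B:2](O)O` What happens here is a transmetalation from a bound boronate.

A: What supplies the numbers?

B: Coordinates and energies were computed with OrbMol v2, which is a neural network potential.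

A: On palladium I read the indolyl carbon C3 and O5, a hydroxyl oxygen that also sits on B2. The phosphine is triphenylphosphine, bound through P1.

B: At the start C6 is bound to B2 and already reaches the fourth site on Pd4. That makes a four-membered ring through Pd4, O5, B2 and C6. Boron carries two further hydroxyl groups, and the indolyl ring carries a methyl group on its benzene part and a methoxyphenyl sulfonyl group on the carbon beside its nitrogen.

A: Pd4-C6 forms and C6-B2 breaks. This is a single step of the cycle, from a complex taken as formed.

B: A forecaster worked from the drawing alone.

A: The forecaster took palladium as a cationic centre, with the four-membered ring essentially in place. It judged the thienyl group electron-rich and its carbon-boron bond polarised by the anionic boron, which made C6 a good nucleophile toward a metal rendered somewhat more electrophilic by the sulfonyl-bearing indolyl group. It placed the cost in the strain of the small ring and in the bulky phosphine, which it mistakenly put beside the incoming ring (its own placing of O5 opposite C3 leaves the phosphine opposite that ring), and it settled on a modest barrier. At the saddle point it pictured B2 as pyramidal but flattening, with C6 bridging both atoms, the palladium contact only slightly longer than a finished bond, and the bond from C6 to B2 stretched. It judged the step clearly downhill, reasoning that cationic metal and anionic boron became neutral partners, that a strong metal-carbon bond formed, and that boron regained planar conjugation with its oxygens. It held back part of that gain, reasoning that O5 became a weak donor opposite the strongly donating carbon C3.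

B: Now the calculation. The potential was trained to match ωB97M-V/def2-TZVPD.

A: What did the atoms do at the saddle point?

B: At the transition state C6 stands opposite P1, and O5 opposite C3. Pd4-C6 is 2.12 Å at the saddle point, against 2.34 Å in the form it leaves and 2.04 Å in the form it reaches. On the forming bond at the transition state the forecaster said 2.22 Å, which is 0.10 Å too long.

A: And the bond to boron?

B: In the form it leaves C6-B2 is 1.66 Å, at the transition state 2.04 Å. On the breaking bond at the saddle point the forecaster said 1.85 Å, which is 0.19 Å too short.

A: What of the rest of the ring?

B: At the transition state the angle C6-Pd4-O5 comes to 76°; it is 66° in the form it leaves and 91° in the form it reaches. At the transition state B2-O5 comes to 1.48 Å; it is 1.54 Å in the form it leaves and 1.40 Å in the form it reaches. In the form it leaves Pd4-O5 is 2.12 Å, at the transition state 2.16 Å.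

A: And the phosphine, and the oxygens on boron?

B: At the transition state Pd4-P1 is 2.29 Å; it is 2.24 Å in the form it leaves and 2.35 Å in the form it reaches. The total of the angles between the oxygens at B2 goes from 330° in the form it leaves to 345° at the transition state and to 360° in the form it reaches.

A: What about the energy?

B: Gas-phase electronic energy is meant, measured from the first minimum. The step takes a climb of 8.7 kcal/mol to the saddle point. The path was followed from one starting conformer. The guess for the barrier, 10.0 kcal/mol, turned out 1.3 kcal/mol too high.

A: And the end of the step?

B: The step ends 9.2 kcal/mol below its start. The final form faces a barrier of 17.9 kcal/mol for the way back. On the end minus the start the forecaster said -17.0 kcal/mol, which is 7.8 kcal/mol too low.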